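`C1[N:3]=[N:6]1.C[OH:9]`

Four atoms carry the whole change at the saddle point: N3, N6, O9 and H9 close there into a ring of four reacting atoms. The nitrogen pair comes from `C1[N:3]=[N:6]1`, the oxygen and its hydrogen from `C[OH:9]`.

What has to happen inside that ring? O9-H9 breaks, and the two ends of it are handed to the two nitrogens. N3-H9 forms on one side, N6-O9 forms on the other. N3-N6, drawn double in the reactant, drops to a single bond. The product `C[O:9][N:6]1C[NH:3]1` keeps the three-membered ring of carbon and two nitrogens as drawn, now bearing a methoxy group and a hydrogen.

From where is the cost of this exchange counted, and on which geometries? Throughout, barriers are counted from the separated molecules; unless something else is named they are given in electronic energy, in the gas phase, at B3LYP-D3(BJ)/def2-SVP. The saddle point and the minima on both sides were optimised at B3LYP-D3(BJ)/def2-SVP, and every other level is a single point on those structures.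

How high is the barrier at the geometry's own level? The computed answer is a 50.9 kcal/mol barrier in electronic energy above the separated molecules at B3LYP-D3(BJ)/def2-SVP in the gas phase.

What remains when the dispersion term is left out? The single points then give a 53.3 kcal/mol barrier in electronic energy above the separated molecules at B3LYP/def2-SVP//B3LYP-D3(BJ)/def2-SVP in the gas phase. For the term itself, at B3LYP-D3(BJ)/def2-SVP, in electronic energy, the D3(BJ) dispersion term lowers the barrier, counted from the separated molecules, by 2.3 kcal/mol.

What does the remaining level make of the same step? Here the calculation finds a 62.9 kcal/mol barrier in electronic energy above the separated molecules at ωB97M-V/def2-TZVP//B3LYP-D3(BJ)/def2-SVP in the gas phase. Which way does this shift go against the geometry's own level, and by how much? In the calculation, going from B3LYP-D3(BJ)/def2-SVP to ωB97M-V/def2-TZVP//B3LYP-D3(BJ)/def2-SVP, in electronic energy in the gas phase, raises the barrier, counted from the separated molecules, by 11.9 kcal/mol.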